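The ring of atoms in which the bonds change, in `CC[CH2:2][C:6](=O)[NH2:9]>>CC[CH3:2].O=[C:6]=[NH:9]`, has four members at the saddle point: C2, C6, N9 and H9. What changes in this step is this: a carbon-hydrogen bond forms, a carbon-carbon bond breaks, a hydrogen-nitrogen bond breaks and a carbon-nitrogen single bond becomes a double bond; the class of this step holds steps that start from one molecule, taken from two public data sets and computed anew, that share one pattern of such changes with it. The class takes in which changing bonds share an atom and leaves out all else in a structure; in size the members go up to 9 non-hydrogen atoms. The reactant `CC[CH2:2][C:6]([NH2:9])=O` is butanamide, a primary amide on an unbranched chain of four carbons. C6 is its carbonyl carbon, and it carries the doubly bonded oxygen, N9 and C2. C2 is the methylene next to the carbonyl, and beyond its bond to C6 it bears an ethyl group and two hydrogens. N9 is the amide nitrogen and carries two hydrogens, one of them H9. Worth keeping straight: H9 starts on N9 and ends on C2, so N9-H9 breaks and C2-H9 forms. C2-C6 breaks in the same step, which leaves two molecules. C6-N9 rises to a double bond. The products are `CC[CH3:2]`, propane, with C2 now a terminal methyl carrying the former H9, and `[NH:9]=[C:6]=O`, isocyanic acid, with C6 doubly bonded to both oxygen and N9, and N9 bearing one hydrogen. The two barriers are taken from the minimum at the reactant end of the path; one level serves throughout, B3LYP-D3(BJ)/def2-SVP in the gas phase, for geometries and harmonic frequencies too; in this class one molecule passes through the saddle point. The zero-point energy is the vibrational energy left at absolute zero; the saddle point's share less the starting point's is added to the electronic barrier. This step's barrier: 82.6 kcal/mol in electronic energy, 77.4 kcal/mol with zero-point energy; the correction is -5.2 kcal/mol. 163 steps of the class are counted: their median correction is -5.1 kcal/mol, and four of five run from -6.6 kcal/mol to -3.5 kcal/mol; this step's correction lies inside that range. Taking 5.1 kcal/mol off the electronic barrier of each of these steps gave the one with zero-point energy to within 1.6 kcal/mol in at least four cases in five: the margin to keep. Checked on this step itself: 77.5 kcal/mol from the rule, 77.4 kcal/mol from the calculation, a distance of 0.1 kcal/mol, inside the margin.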